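Which bonds have to be made and broken in `C[SiH:8](C)[O:7]/[CH:6]=[CH:2]\[C:5](c1ccc(Cl)cc1)=[O:4]>>C[SiH:8](C)[O:4]/[C:5](c1ccc(Cl)cc1)=[CH:2]\[CH:6]=[O:7]`? As drawn, from left to right, this step is a 1,5-shift of a silyl group between the two oxygens of a silyl enol ether of a 1,3-dicarbonyl compound.

Start at silicon, where you see one bond to be made and one to be broken: O4-Si8 forms and O7-Si8 breaks. What does Si8 carry besides these oxygens? It bears two methyl groups and one hydrogen, and none of the three takes part in the change, so you can call the migrating unit a dimethylsilyl group.

Now walk along the reactant from the silylated end. O7 is joined by a single bond to C6. C6 bears one hydrogen and has a double bond to C2, which also bears one hydrogen. You can read from the drawing that O7 and C5 stand cis across that C2-C6 double bond. C2 is joined by a single bond to C5. And what is C5? It is a ketone carbon, with a double bond to O4, and it carries a phenyl ring with chlorine in the para position. Count the chain O4, C5, C2, C6, O7 and you have five atoms, with an oxygen at each end.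

What has to happen inside that chain? C5-C2 rises to a double bond and C2-C6 drops to a single bond. C6-O7 rises to a double bond and O4-C5 drops to a single bond.

What is new in the product? The dimethylsilyl group now stands on O4, O4 and C6 are cis across the new C5-C2 double bond, and C6 is the carbon of a formyl group, with O7 as its oxygen.

Barriers from the reactant at its lowest located minimum, in electronic energy, in the gas phase, on geometries optimised at B3LYP-D3(BJ)/def2-SVP. 7.4 kcal/mol at B3LYP-D3(BJ)/def2-SVP, 8.3 kcal/mol at B3LYP-D3(BJ)/def2-TZVP: this step's barrier moves by +0.9 kcal/mol between the two. The class's own record, 49 steps computed alike: a median move of +0.8 kcal/mol, eight of ten from +0.2 kcal/mol to +1.5 kcal/mol: this step lies inside that span. What to allow for on a next step of this class computed alike: 0.7 kcal/mol around the barrier at B3LYP-D3(BJ)/def2-SVP with the class's median added, as in eight of ten or more of these steps. On this step itself 7.4 kcal/mol with the median added gives 8.2 kcal/mol, 0.1 kcal/mol from the 8.3 kcal/mol at B3LYP-D3(BJ)/def2-TZVP: within that allowance.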